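I start with the drawing: `COC(=O)[c:7]1c(=O)o[cH:2][cH:4][cH:9]1.C/[CH:8]=[CH:6]/Br>>COC(=O)[C@:7]12C(=O)O[C@H:2]([CH:4]=[CH:9]1)[C@@H:8](C)[C@@H:6]2Br`. On the ring, C7 carries the ester group and sits beside the lactone carbonyl carbon. C2 is bonded to the ring oxygen. C4 and C9 lie between C2 and C7, each with one hydrogen. On the alkene, C6 carries the bromine and C8 carries the methyl group.

As drawn, from left to right, this step is a Diels-Alder reaction of a 2-pyrone with an alkene.

I fix the bonds now. C7-C6 forms and C2-C8 forms. C7-C9 and C4-C2 each drop to a single bond, C6-C8 drops to a single bond, and C9-C4 rises to a double bond.

What should that cost? The forecaster reasoned that the ester group on C7 made the pyrone electron-poor. It judged that neither the bromine nor the methyl group was a strong donor or acceptor. The forecaster concluded that the electronic match was only modest. It reasoned that the pyrone had to give up its ring stabilization. The forecaster expected both points to raise the barrier. For the energy of the whole step, the forecaster reasoned that gaining two new carbon-carbon bonds was strongly favorable. It expected the lost delocalization and the bridged bicycle to take back a good part of that gain.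

Now I need a convention for the numbers. Barriers are counted from the separated molecules; unless something else is named they are given in electronic energy, in the gas phase, at ωB97M-V/def2-TZVP//B3LYP-D3(BJ)/def2-SVP.

The calculation finds a 20.1 kcal/mol barrier in electronic energy above the separated molecules at ωB97M-V/def2-TZVP//B3LYP-D3(BJ)/def2-SVP in the gas phase.

The blind forecast of 26.0 kcal/mol for the barrier in electronic energy above the separated molecules at ωB97M-V/def2-TZVP//B3LYP-D3(BJ)/def2-SVP in the gas phase lies 5.9 kcal/mol over the calculated value.

I hold the structures fixed and change only the method. Keeping the structures of the saddle point and of the minima on both sides as B3LYP-D3(BJ)/def2-SVP gave them, the barrier in electronic energy above the separated molecules in the gas phase is 15.8 kcal/mol at B3LYP-D3(BJ)/def2-SVP, 17.4 kcal/mol at M06-2X/6-31G(d), 20.4 kcal/mol at M06-2X/def2-TZVP, 13.3 kcal/mol at PBE0-D3(BJ)/def2-SVP and 20.1 kcal/mol at ωB97M-V/def2-TZVP.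

I take the shifts one at a time, against the method that made the geometries. In electronic energy in the gas phase, the change from B3LYP-D3(BJ)/def2-SVP to M06-2X/6-31G(d)//B3LYP-D3(BJ)/def2-SVP raises the barrier, counted from the separated molecules, by 1.6 kcal/mol. Next, in electronic energy in the gas phase, the change from B3LYP-D3(BJ)/def2-SVP to M06-2X/def2-TZVP//B3LYP-D3(BJ)/def2-SVP raises the barrier, counted from the separated molecules, by 4.6 kcal/mol. The third shift goes the other way. In electronic energy in the gas phase, the change from B3LYP-D3(BJ)/def2-SVP to PBE0-D3(BJ)/def2-SVP//B3LYP-D3(BJ)/def2-SVP lowers the barrier, counted from the separated molecules, by 2.5 kcal/mol.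

Last, I surround the molecules with a continuum. Going from the gas phase to a conductor-like polarizable continuum model of acetonitrile at B3LYP-D3(BJ)/def2-SVP, in electronic energy, raises the barrier, counted from the separated molecules, by 1.1 kcal/mol. The second model of that solvent comes now. Going from the gas phase to the SMD (solvation model based on density) continuum model of acetonitrile at B3LYP-D3(BJ)/def2-SVP, in electronic energy, moves the barrier, counted from the separated molecules, by 0.7 kcal/mol, which counts as about the same. Then I switch to the other solvent and its two models. Going from the gas phase to a conductor-like polarizable continuum model of toluene at B3LYP-D3(BJ)/def2-SVP, in electronic energy, moves the barrier, counted from the separated molecules, by 0.6 kcal/mol, which counts as about the same. Its second model remains. Going from the gas phase to the SMD (solvation model based on density) continuum model of toluene at B3LYP-D3(BJ)/def2-SVP, in electronic energy, moves the barrier, counted from the separated molecules, by 0.9 kcal/mol, which counts as about the same.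

Now I go to where the step leads.

The step has a reaction energy in electronic energy between the minima at the two ends of the path at ωB97M-V/def2-TZVP//B3LYP-D3(BJ)/def2-SVP in the gas phase that comes to -24.6 kcal/mol.

It also has a reaction energy in electronic energy between the minima at the two ends of the path at B3LYP-D3(BJ)/def2-SVP in the gas phase that comes to -16.7 kcal/mol.

The calculation adds a reaction energy in electronic energy between the separate, relaxed molecules of the two sides at ωB97M-V/def2-TZVP//B3LYP-D3(BJ)/def2-SVP in the gas phase that comes to -32.2 kcal/mol.

The blind forecast of -17.0 kcal/mol for the reaction energy in electronic energy between the separate, relaxed molecules of the two sides at ωB97M-V/def2-TZVP//B3LYP-D3(BJ)/def2-SVP in the gas phase lies 15.2 kcal/mol over the calculated value.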